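`COC(=O)[C:3]1=[CH:6][C@H:4]2[O:2][C:5](=O)[C@@H:8]1[C:11](CO)=[CH:7]2`

A: Take the bicyclic lactone. C5 is the lactone carbonyl carbon, bonded to O2 and to C8. O2 sits on C4. C8 has two other carbon neighbours: C3, which carries the methyl ester group, and C11, which carries the hydroxymethyl group. C3 is double-bonded to C6, and C11 is double-bonded to C7. Both C6 and C7 lead back to C4.

B: So three bridges of two atoms each link the two bridgehead carbons. What is the step?

A: Drawn out, the step is `COC(=O)[C:3]1=[CH:6][C@H:4]2[O:2][C:5](=O)[C@@H:8]1[C:11](CO)=[CH:7]2>>COC(=O)[c:3]1[cH:6][cH:4][cH:7][c:11](CO)[cH:8]1.O=[C:5]=[O:2]`.

B: The step drawn here, read from left to right, is a retro-Diels-Alder loss of carbon dioxide from the bicyclic adduct of a 2-pyrone and an alkyne.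

A: The bonds that break are C8-C5 and C4-O2. O2 and C5 leave in carbon dioxide, and C3, C6, C4, C7, C11 and C8 remain as the benzene ring.

B: What would one have expected from these structures alone?

A: The forecaster reasoned that the lactone bridge would be a good leaving unit, and it thought this would ease the barrier. The forecaster judged that C4-O2 would be the weaker of the two bonds. Allylic character developing at C4 should assist its cleavage, so C4-O2 should run ahead of C8-C5. The forecaster pictured the benzene ring and carbon dioxide emerging in one motion with no intermediate, and it expected a path of one stage. The saddle point should lie midway between the two ends of the path by geometric progress.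

B: Then on to the calculation. What are the terms?

A: For the energies, what follows is electronic energy at B3LYP-D3(BJ)/def2-SVP in the gas phase wherever nothing else is named, with each barrier counted from the minimum at the reactant end of the path. For the bonds, by bond order is meant the Wiberg bond order in the IAO basis, by charge the IAO charge.

B: Give me C8-C5 and C4-O2 near the start of the stretch.

A: 2% into the stretch of the path in which the bonds change, the electronic energy at B3LYP-D3(BJ)/def2-SVP in the gas phase stands at 4.5 kcal/mol above the minimum at the reactant end of the path; C8-C5 is 1.56 Å long (bond order 0.88), C4-O2 is 1.58 Å long (0.82).

B: Where does the transition state lie?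

A: The transition state comes at 35% of the stretch of the path in which the bonds change. The blind forecast that the transition state would be central does not hold: judged by how far the bond changes have come at the transition state, 39% on average (under 40% early, over 60% late), the transition state is early; the per cent of the stretch says where it lies on the way, which is another measure.

B: How high is the climb to it?

A: The climb comes out as a 19.7 kcal/mol barrier in electronic energy above the minimum at the reactant end of the path at ωB97M-V/def2-TZVP//B3LYP-D3(BJ)/def2-SVP in the gas phase. Beside it stands a 14.7 kcal/mol barrier in electronic energy above the minimum at the reactant end of the path at B3LYP-D3(BJ)/def2-SVP in the gas phase. The blind forecast of 28.0 kcal/mol for the barrier in electronic energy above the minimum at the reactant end of the path at B3LYP-D3(BJ)/def2-SVP in the gas phase lies 13.3 kcal/mol over the calculated value.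

B: Do C4-O2 and C8-C5 change together or one after the other?

A: The blind forecast that C4-O2 would change before C8-C5 along the path holds: along the path C4-O2 changes before C8-C5. C4-O2 reaches half of its change at 35% of the stretch of the path in which the bonds change, and C8-C5 reaches half of its change at 52% of that stretch.

B: How many stages does the path have?

A: The blind forecast that the path would run in one stage holds: the path runs in one stage.

B: Which lengths stand at C8-C5 and C4-O2 toward the close of the stretch?

A: 96% into the stretch of the path in which the bonds change, the electronic energy at B3LYP-D3(BJ)/def2-SVP in the gas phase stands at 22.4 kcal/mol below the minimum at the reactant end of the path; C8-C5 is 2.35 Å long (bond order 0.09), C4-O2 is 2.38 Å long (0.02). At 96% of that stretch the path is not yet at its end: the energy there lies 31.4 kcal/mol above the minimum at the product end of the path. The calculation gives a reaction energy of -53.8 kcal/mol in electronic energy between the minima at the two ends of the path at B3LYP-D3(BJ)/def2-SVP in the gas phase.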